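Take the drawing first, and look at what sits on each reacting atom: `CC(=O)[CH:1]=[N+:4]=[N-:6].CCO[C:7](C)=[CH2:3]>>CCO[C@@:7]1(C)[C@H:1](C(C)=O)[N:4]=[N:6][CH2:3]1`. What does C1 carry? It has one hydrogen and an acetyl group, which puts a ketone carbonyl right next to it, and it is joined by a double bond to N4. N4 bears a formal plus charge, and N6, at the end of the chain, bears a formal minus charge. Now the other partner. C7 carries an ethoxy group and a methyl group, and its double bond runs to C3, a methylene end with two hydrogens and no other group. You therefore have two short chains of reacting atoms: C1, N4 and N6 in the one partner, C7 and C3 in the other.

What has to happen to reach the product? Read the ring as drawn: C7, C1, N4, N6, C3 and back to C7, five atoms in all. Which ends have met? C1 is now joined to C7, and N6 to C3. The acetyl group on C1 and the ethoxy and methyl groups on C7 now stand on neighbouring ring atoms, and the methylene C3 is bonded to C7 and N6. C1-C7 forms and N6-C3 forms in the same step. C1-N4 drops to a single bond, and C7-C3 drops to a single bond. And N4-N6? It is drawn as a double bond on both sides, and in the product neither nitrogen carries a formal charge. At the saddle point the reacting atoms form a ring of five atoms, and the acetyl carbonyl is s-trans to the reacting C1-N4 double bond. How high is that saddle point?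

Energies are electronic, at B3LYP-D3(BJ)/def2-SVP; the barrier is counted from the complex of the two partners; each number in a solvent rests on single points at the gas-phase geometries and is set against the gas phase; 0.5 kcal/mol or less counts as about the same. For this step the calculation gives a barrier of 25.1 kcal/mol in the gas phase. Acetonitrile raises the barrier by 0.1 kcal/mol in the conductor-like model and lowers it by 0.6 kcal/mol in SMD: the first counts as about the same as in the gas phase. Toluene raises the barrier by 0.1 kcal/mol in the conductor-like model and lowers it by 0.6 kcal/mol in SMD: the first counts as about the same as in the gas phase. Between the two solvents in the conductor-like model the barrier does not differ to the tenth of a kcal/mol. The charges are IAO charges. The labelled atoms are C1 with its acetyl group, N4 and N6 of the nitrogen chain, and C7 and C3 of the alkene, and at them C1-C7 and N6-C3 form while C1-N4 and C7-C3 drop to a single bond. At the transition state the labelled atoms bear 0.31 e less charge, signs aside, than at the reactant end of the path. Of every 100 of the 7,221 steps computed alike whose labelled atoms bear over 0.10 e less charge, signs aside, at the transition state, acetonitrile in the conductor-like model lowers the barrier in 31, leaves it about the same in 37 and raises it in 32: this step is one of the 37 with about the same barrier; in SMD acetonitrile lowers this step's barrier.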